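How high is the barrier of the step `O=c1o[cH:7][c:6](C(F)(F)F)[cH:8][cH:5]1.FC(F)[C:2]#[CH:9]>>O=C1O[C@H:7]2[C:6](C(F)(F)F)=[CH:8][C@@H:5]1[C:2](C(F)F)=[CH:9]2`, and where does the step lead?

In the pyrone `O=c1[cH:5][cH:8][c:6](C(F)(F)F)[cH:7]o1`, C5 stands next to the carbonyl carbon of the ester group, and C7 is bonded to the ring oxygen. C6, the ring neighbour of C7, carries the trifluoromethyl group, while C8 lies between C6 and C5 and bears only hydrogen. In the alkyne `[CH:9]#[C:2]C(F)F`, C2 carries the difluoromethyl group and C9 bears hydrogen. The drawing asks for two new bonds: C5-C2 forms and C7-C9 forms. The ester group thus ends as a bridge between C5 and C7 in `O=C1O[C@@H:7]2[CH:9]=[C:2](C(F)F)[C@H:5]1[CH:8]=[C:6]2C(F)(F)F`. C8-C6 rises to a double bond, C5-C8 and C6-C7 drop to single bonds, and C2-C9, drawn triple on the left, is drawn double on the right.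

The step drawn here, read from left to right, is a Diels-Alder reaction of a 2-pyrone with an alkyne.

From the structures alone, one would expect a demanding step. The forecaster reasoned that the stabilised pyrone ring would lose its conjugation at both termini. The forecaster judged the electronic match only moderate, since the trifluoromethyl and ester groups would withdraw from the diene and the difluoromethyl group would withdraw from the alkyne. It expected a sluggish step. The forecaster expected a release of energy, since two sigma bonds would replace two pi bonds. It also expected the lost ring stabilisation to temper that gain.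

Now the answer in numbers: energies are given in electronic energy at ωB97M-V/def2-TZVP//B3LYP-D3(BJ)/def2-SVP in the gas phase, unless something else is named, and a barrier is counted from the separated molecules. The calculation finds a barrier in electronic energy above the separated molecules at ωB97M-V/def2-TZVP//B3LYP-D3(BJ)/def2-SVP in the gas phase that comes to 20.5 kcal/mol. The blind forecast of 27.0 kcal/mol for the barrier in electronic energy above the separated molecules at ωB97M-V/def2-TZVP//B3LYP-D3(BJ)/def2-SVP in the gas phase came out 6.5 kcal/mol too high.

The same saddle point carries a different number at each level of theory. On the geometries optimised at B3LYP-D3(BJ)/def2-SVP, the saddle point's and those of the minima on both sides, the barrier in electronic energy above the separated molecules in the gas phase comes to 15.8 kcal/mol at B3LYP-D3(BJ)/def2-SVP, 20.9 kcal/mol at M06-2X/def2-TZVP, 19.4 kcal/mol at ωB97X-D/def2-SVP, 23.3 kcal/mol at ωB97X-D/def2-TZVP and 20.5 kcal/mol at ωB97M-V/def2-TZVP. Taking the shifts one at a time, going from B3LYP-D3(BJ)/def2-SVP to M06-2X/def2-TZVP//B3LYP-D3(BJ)/def2-SVP, in electronic energy in the gas phase, raises the barrier, counted from the separated molecules, by 5.1 kcal/mol. Likewise, going from B3LYP-D3(BJ)/def2-SVP to ωB97X-D/def2-SVP//B3LYP-D3(BJ)/def2-SVP, in electronic energy in the gas phase, raises the barrier, counted from the separated molecules, by 3.6 kcal/mol. Finally, going from B3LYP-D3(BJ)/def2-SVP to ωB97X-D/def2-TZVP//B3LYP-D3(BJ)/def2-SVP, in electronic energy in the gas phase, raises the barrier, counted from the separated molecules, by 7.5 kcal/mol.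

What remains is where the step leads. The path ends with a reaction energy of -35.6 kcal/mol in electronic energy between the minima at the two ends of the path at B3LYP-D3(BJ)/def2-SVP in the gas phase. The same path shows a reaction energy of -39.4 kcal/mol in electronic energy between the minima at the two ends of the path at ωB97M-V/def2-TZVP//B3LYP-D3(BJ)/def2-SVP in the gas phase. The separated sides give a reaction energy of -44.9 kcal/mol in electronic energy between the separate, relaxed molecules of the two sides at ωB97M-V/def2-TZVP//B3LYP-D3(BJ)/def2-SVP in the gas phase. The blind forecast of -30.0 kcal/mol for the reaction energy in electronic energy between the separate, relaxed molecules of the two sides at ωB97M-V/def2-TZVP//B3LYP-D3(BJ)/def2-SVP in the gas phase came out 14.9 kcal/mol too high.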